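Note for later me, reading the groups straight off the drawing of `C/[N:6]=[CH:4]/[CH:7]=[C:2](/c1ccco1)[O:8][SiH:5](C)C>>C[N:6](/[CH:4]=[CH:7]\[C:2](c1ccco1)=[O:8])[SiH:5](C)C`: a methyl group sits on N6, a dimethylsilyl group sits on O8, and a furan ring, bonded through the carbon next to its ring oxygen, sits on C2, the carbon that bears O8. The step drawn here, read from left to right, is a 1,5-shift of a silyl group from oxygen to nitrogen. The left-hand molecule is an open chain running N6, C4, C7, C2, O8. Its double bonds are N6-C4 and C7-C2: an imine at one end, a silyl enol ether at the other, joined by C4-C7. C4 and C7 each carry one hydrogen. Si5 carries one hydrogen and two methyl groups, and on the left it has O8 as its fourth partner. The right-hand molecule is a furyl ketone with an enamine on the other side of its carbonyl carbon C2. N6 there has three single bonds, to its methyl group, to C4 and to Si5. On the product side N6-Si5 is a new bond and O8-Si5 is gone. Along the chain, C4-C7 rises to a double bond, and C2-O8 rises to a double bond. N6-C4 drops to a single bond, and C7-C2 drops to a single bond. O8 ends as the carbonyl oxygen, bonded to C2 alone. Electronic energies in the gas phase are used throughout; by reaction energy is meant the difference between the reactant and the product, each at its lowest located minimum; one set of geometries, optimised at B3LYP-D3(BJ)/def2-SVP, serves both levels. This step's reaction energy reads 0.7 kcal/mol at B3LYP-D3(BJ)/def2-SVP and 1.4 kcal/mol at B3LYP-D3(BJ)/def2-TZVP, a shift of +0.7 kcal/mol. Within the class, over 38 counted steps, the same change of level shifts the reaction energy by +1.5 kcal/mol in the median, by +1.1 kcal/mol to +2.2 kcal/mol in eight of ten; this step, not one of those counted, lies under that span. For a further step in this class, its reaction energy at B3LYP-D3(BJ)/def2-SVP plus 1.5 kcal/mol stands for the one at B3LYP-D3(BJ)/def2-TZVP, usually to within 0.7 kcal/mol, that span's farthest reach from its median; what the margin covers is the shift's spread among the counted steps, not the error of either level. This step by the rule: 0.7 kcal/mol plus 1.5 kcal/mol comes to 2.2 kcal/mol; the calculation at B3LYP-D3(BJ)/def2-TZVP has 1.4 kcal/mol, 0.8 kcal/mol away, outside the margin; if the 1.5 kcal/mol is left out, the gap comes to 0.7 kcal/mol, which is less: this step fares better without the rule.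

How often such an estimate holds was counted on some computed cases of the class; for further cases it may hold less often.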